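The bonds that have to change can be read off the reaction as drawn, `C/[N:1]=[C:3](\C)[C:8](C)=[C:6](N)N>>C[N:1]1[C:6](N)(N)[C:8](C)=[C:3]1C`: C6-N1 forms, C6-C8 drops to a single bond, C3-C8 rises to a double bond and C3-N1 drops to a single bond. The open chain runs N1, C3, C8, C6, with a double bond at each end and a single bond in the middle. N1 carries a methyl group, C3 and C8 carry one methyl group each, and C6 carries two amino groups. Joining the two ends of that chain closes a ring of four atoms in the product, with C3-C8 as its one double bond.

Where does the path between these structures come from? The saddle point and the minima on both sides of it were optimised at B3LYP-D3(BJ)/def2-SVP in the gas phase. At that saddle point the reacting atoms N1, C3, C8 and C6 form a ring of four atoms. Every other level taken up here is a single point on those same geometries. How high is the barrier, and how far does its number differ from one level to the next? And what is the reaction energy at each level?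

Take the level of the geometries to begin with. What follows is electronic energy at B3LYP-D3(BJ)/def2-SVP in the gas phase wherever nothing else is named, with each barrier counted from the minimum at the reactant end of the path. In the calculation the ring closure faces a 37.4 kcal/mol barrier in electronic energy above the minimum at the reactant end of the path at B3LYP-D3(BJ)/def2-SVP in the gas phase. Setting the closed ring against the open chain, the calculation finds a reaction energy in electronic energy between the minima at the two ends of the path at B3LYP-D3(BJ)/def2-SVP in the gas phase that comes to 27.2 kcal/mol.

What does B3LYP/def2-SVP give on the same structures? The ring closure there faces a 37.4 kcal/mol barrier in electronic energy above the minimum at the reactant end of the path at B3LYP/def2-SVP//B3LYP-D3(BJ)/def2-SVP in the gas phase. Set against B3LYP-D3(BJ)/def2-SVP, B3LYP/def2-SVP//B3LYP-D3(BJ)/def2-SVP moves the barrier, counted from the minimum at the reactant end of the path, by 0.0 kcal/mol, which counts as about the same, both in electronic energy in the gas phase. Next comes a reaction energy in electronic energy between the minima at the two ends of the path at B3LYP/def2-SVP//B3LYP-D3(BJ)/def2-SVP in the gas phase that comes to 27.0 kcal/mol.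

One level remains. What does ωB97M-V/def2-TZVP give for the saddle point and for the two minima? The ring closure now meets a 36.4 kcal/mol barrier in electronic energy above the minimum at the reactant end of the path at ωB97M-V/def2-TZVP//B3LYP-D3(BJ)/def2-SVP in the gas phase. For the closed ring against the open chain, the calculation ends with a reaction energy in electronic energy between the minima at the two ends of the path at ωB97M-V/def2-TZVP//B3LYP-D3(BJ)/def2-SVP in the gas phase that comes to 20.9 kcal/mol.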